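Start with the groups you can read off the drawing, `C=[C:5](/[C:6](N)=[CH:4]\C)[N:9](C)N>>C=[C:5]1[C-:6](N)[C@H:4](C)[N@+:9]1(C)N`: C4 bears a methyl group and one hydrogen, C6 bears an amino group, and N9 bears a methyl group and an amino group. The steps classed with this one are steps that start from one molecule, taken from a public data set and computed anew; they share one pattern of bonds with it: a carbon-nitrogen bond forms and a carbon-carbon double bond becomes a single bond. The sorting looks at the changing bonds and at which of them share an atom, at nothing beyond in the molecule; the members hold up to 10 non-hydrogen atoms. What links these atoms in the reactant? C4 is double-bonded to C6, C6 is singly bonded to C5, and C5 carries N9 and a terminal methylene group, joined to it by a second carbon-carbon double bond. You are looking at an open carbon chain with two double bonds, and no atom in it carries a formal charge. Which bonds change? N9-C4 forms, between the nitrogen on C5 and the methyl-bearing carbon. C6-C4 drops to a single bond. What is new in the product? It holds a four-membered ring of three carbons and one nitrogen, with the methylene group as a double bond outside the ring. N9 now carries four single bonds and a formal positive charge. C6, across the ring from N9, carries a formal negative charge beside its amino group. And C4? It now bears N9 as a fourth neighbour besides C6, its methyl group and its hydrogen, and it is drawn as a stereocentre, as is N9. Electronic energies in the gas phase, barriers from the minimum at the reactant end of the path; both levels on geometries from B3LYP-D3(BJ)/def2-SVP. The barrier of this step: 66.0 kcal/mol at M06-2X/def2-TZVP; 65.2 kcal/mol at ωB97M-V/def2-TZVP; the move, -0.8 kcal/mol. Over 96 steps of the class, computed alike, that change has a median of -1.2 kcal/mol; its middle eight tenths run from -2.0 kcal/mol to 0.0 kcal/mol: this step lies inside that span. For a next step computed alike expect the barrier at ωB97M-V/def2-TZVP within 1.2 kcal/mol of its barrier at M06-2X/def2-TZVP plus the class's median: in the class itself that held for eight of ten or more of the steps. With nothing added this step's barriers at M06-2X/def2-TZVP and at ωB97M-V/def2-TZVP lie 0.8 kcal/mol apart; the sum with the median, 64.8 kcal/mol, is 0.4 kcal/mol off, within the allowance. This step belongs to the 96 steps counted.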